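`C[C:6](C#N)=[N+:5]=[N-:2].CN(C)C(=O)[C:3]#[N:9]`

In the diazo compound, C6 carries a methyl group and a cyano group and is bonded to N5, the middle atom of the chain C6-N5-N2. N5 bears a formal positive charge and the terminal N2 a formal negative charge. In the partner, C3 carries the dimethylamide group through its carbonyl carbon and is triply bonded to N9, which has no other neighbour. Neither reacting carbon bears a hydrogen. The step as drawn is `C[C:6](C#N)=[N+:5]=[N-:2].CN(C)C(=O)[C:3]#[N:9]>>CN(C)C(=O)[C:3]1=[N:9][N:2]=[N:5][C@@:6]1(C)C#N`.

The step drawn here, read from left to right, is a 1,3-dipolar cycloaddition of a diazo compound to a cyano group.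

Two bonds form, C6-C3 and N2-N9, and they close a five-membered ring in the product, made up of C3, N9, N2, N5 and C6. C6-N5 drops to a single bond. C3-N9 is drawn double in the product. The cyano group on C6 is drawn unchanged on both sides.

The saddle point of this step and the minima on both sides were optimised at B3LYP-D3(BJ)/def2-SVP, and at the saddle point the reacting atoms form a ring of five atoms. B3LYP/6-31G(d) and M06-2X/6-311+G(d,p) enter as single points on those geometries. Two questions are open. How high is the barrier at each of these levels? And how far apart do the levels place it?

Unless something else is named, an energy here is an electronic energy at B3LYP-D3(BJ)/def2-SVP in the gas phase and a barrier is counted from the separated molecules. The shifts come first. In the calculation, with B3LYP-D3(BJ)/def2-SVP as the reference, B3LYP/6-31G(d)//B3LYP-D3(BJ)/def2-SVP gives a barrier, counted from the separated molecules, that is 6.7 kcal/mol higher, in electronic energy in the gas phase. For the second single point, with B3LYP-D3(BJ)/def2-SVP as the reference, M06-2X/6-311+G(d,p)//B3LYP-D3(BJ)/def2-SVP gives a barrier, counted from the separated molecules, that is 3.3 kcal/mol higher, in electronic energy in the gas phase.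

Now the barriers themselves, taken in the same order of levels, with the geometry's own level at the head. One set of structures, the saddle point and the minima on both sides as optimised at B3LYP-D3(BJ)/def2-SVP, gives a barrier in electronic energy above the separated molecules in the gas phase of 13.8 kcal/mol at B3LYP-D3(BJ)/def2-SVP, 20.5 kcal/mol at B3LYP/6-31G(d) and 17.1 kcal/mol at M06-2X/6-311+G(d,p).

What remains is the energy between the two sides of the step. For the product `CN(C)C(=O)C1=NN=N[C@@]1(C)C#N` against the two reactants, the calculation arrives at a -7.3 kcal/mol reaction energy at B3LYP-D3(BJ)/def2-SVP in the gas phase, in electronic energy, between the separate, relaxed molecules of the two sides. The first single point gives a -3.2 kcal/mol reaction energy at B3LYP/6-31G(d)//B3LYP-D3(BJ)/def2-SVP in the gas phase, in electronic energy, between the separate, relaxed molecules of the two sides. The second gives a -9.0 kcal/mol reaction energy at M06-2X/6-311+G(d,p)//B3LYP-D3(BJ)/def2-SVP in the gas phase, in electronic energy, between the separate, relaxed molecules of the two sides.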